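`CC(C)/[CH:6]=[S+:1]/[O-:9].C1CC([CH:8]=[CH2:2])C1>>CC(C)[C@H:6]1[S:1][O:9][CH2:2][C@@H:8]1C1CCC1`

`CC(C)/[CH:6]=[S+:1]/[O-:9].CN(C)C(=O)[CH:8]=[CH2:2]>>CC(C)[C@@H:6]1[S:1][O:9][CH2:2][C@H:8]1C(=O)N(C)C`

As drawn, from left to right, either reaction is a 1,3-dipolar cycloaddition of a sulfine (a thiocarbonyl oxide) to an alkene.

The single change between the two structures is the group on C8: a ring of four carbons, joined through one ring carbon, in the cyclobutyl member, and a dimethylcarbamoyl group, joined through its carbonyl carbon and carrying two methyl groups on nitrogen, in the dimethylcarbamoyl member. C8 is itself a reacting atom, one of the two alkene carbons, and it gains a bond in the cycloaddition. C2, at the other end of the alkene, is an unsubstituted methylene end. The sulfine is the same in both members: C6 carries one hydrogen and an isopropyl group and is doubly bonded to S1, which bears the formal positive charge, while O9, bonded to S1, bears the formal negative charge. Two bonds form, C6-C8 and O9-C2, and no bond breaks outright as drawn. C6-S1 drops to a single bond, and so does C8-C2. Each product is a saturated five-membered ring of S1, O9, C2, C8 and C6, free of formal charges. The isopropyl group stays on C6, and the varied group stays on C8, the neighbouring ring atom.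

Gaps of 1.0 kcal/mol or less are left uncalled; every barrier below is an electronic energy in the gas phase; for either member a barrier is the height above the separated molecules; no structure is optimised anew for either level: the geometries are those of B3LYP-D3(BJ)/def2-SVP. The members are compared by their exo transition states, and the endo ones are left out.

At B3LYP/def2-SVP one finds a barrier of 21.5 kcal/mol for the cyclobutyl member and of 17.4 kcal/mol for the dimethylcarbamoyl member, a gap of 4.1 kcal/mol with the dimethylcarbamoyl member as the lower.

At B3LYP-D3(BJ)/def2-SVP, the cyclobutyl member has a barrier of 11.1 kcal/mol and the dimethylcarbamoyl member one of 5.6 kcal/mol; the dimethylcarbamoyl member's is the lower by 5.5 kcal/mol.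

Going from B3LYP/def2-SVP to B3LYP-D3(BJ)/def2-SVP, the barrier of the cyclobutyl member moves by -10.4 kcal/mol, that of the dimethylcarbamoyl member by -11.8 kcal/mol; with its sign, as the dimethylcarbamoyl member's barrier less the cyclobutyl member's, the gap reads -4.1 kcal/mol and then -5.5 kcal/mol: a move of 1.4 kcal/mol.

Across 436 counted pairs of 356 reactions in this class, barriers move by 10.2 kcal/mol in the median, gaps by 0.6 kcal/mol, each taken without its sign; in eight of ten pairs the gap moves by 1.1 kcal/mol at most; of the 280 pairs whose gap is called at B3LYP/def2-SVP, the order is kept at B3LYP-D3(BJ)/def2-SVP by 250, turned round by none and too close to call for 30; the count holds this pair too.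

With a further pair of the class in view, the gap at B3LYP/def2-SVP stands for the gap at B3LYP-D3(BJ)/def2-SVP, give or take 1.1 kcal/mol in eight cases of ten; a single barrier is another matter: its median move, 10.2 kcal/mol, is at least twice the gap's, 0.6 kcal/mol; how true either level is lies outside these numbers.

This pair's own move of the gap, 1.4 kcal/mol, lies beyond the 1.1 kcal/mol of eight in ten; the dimethylcarbamoyl member has the lower barrier at B3LYP/def2-SVP and at B3LYP-D3(BJ)/def2-SVP alike: the order holds.

How often such an estimate holds was counted on some computed cases of the class; for further cases it may hold less often.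

A basis as small as def2-SVP describes oxidised sulfur poorly. Outside that comparison, on the same geometries, the more reliable ωB97M-V/def2-TZVP gives barriers of 22.2 kcal/mol for the cyclobutyl member and 17.8 kcal/mol for the dimethylcarbamoyl member.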